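You asked: for the reaction `C[C@:9]1(c2ccncc2)[CH:2]=[CH:7][CH2:8][S:1]1(=O)=O>>C/[C:9](c1ccncc1)=[CH:2]\[CH:7]=[CH2:8].O=[S:1]=O`, how high is the barrier, and what does the transition state look like?

With only the structures in hand, the forecaster thought that both carbon-sulfur bonds would break in one concerted pericyclic step, and that the four carbons left behind would flatten into a conjugated diene. As drawn, from left to right, this step is a cheletropic loss of sulfur dioxide from a 3-sulfolene to a diene.

Before we follow that thought any further, let us read the drawing together, slowly. The reactant is a five-membered ring of four carbons and one sulfur, and the sulfur carries two oxygens. In the ring, S1 is bonded to C9 and to C8, and C2 and C7 share the double bond. C9 is a quaternary carbon that carries a methyl group and a pyridyl ring, whereas C8 is a plain methylene. On the product side, sulfur dioxide stands alone and the four carbons form an open chain. So C9-S1 and C8-S1 break, C9-C2 rises to a double bond, C7-C8 rises to a double bond, and C2-C7 drops to a single bond.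

Now back to the forecaster. It reasoned that the barrier would come from stretching two carbon-sulfur bonds while the conjugation of the diene would still be incomplete. The forecaster assumed that the two breaking bonds would be unequal. The forecaster argued that radical or cationic character developing at C9 would be stabilized by the methyl group and by conjugation with the pyridyl ring. A plain methylene like C8 would offer no such help. The forecaster concluded that C9-S1 would be considerably longer than C8-S1 at the transition state. The forecaster reasoned that the pyridyl substituent would weaken the bond at C9, and it expected a barrier somewhat below that of the unsubstituted ring. The forecaster judged that the overall energy change should be moderate, and it concluded that the transition state would be central, neither very early nor very late.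

Now we can lay the calculation beside all this, one item at a time. Start with the bond at the substituted carbon. The optimised structures have C9-S1 measuring 1.91 Å at the reactant end of the path and C9-S1 measuring 2.43 Å at the transition state. The forecast of 2.50 Å for C9-S1 was 0.07 Å too long, which counts as a hit.

Next comes the bond at the methylene end of the ring, which shows C8-S1 measuring 1.84 Å at the reactant end of the path and C8-S1 measuring 2.30 Å at the transition state. The forecast of 2.25 Å for C8-S1 was 0.05 Å too short, which counts as a hit. Side by side, C9-S1 at the transition state, 2.43 Å, is longer than C8-S1, 2.30 Å.

A length gives us a distance, and a bond order lets us ask how much of each bond is left. The bond orders are of Wiberg's kind, in the IAO basis and the charges are IAO charges, at B3LYP-D3(BJ)/def2-SVP. For the two bonds to sulfur, the calculation has C9-S1 with a bond order of 0.26 at the transition state and C8-S1 with a bond order of 0.35. The carbon chain has C9-C2 with a bond order of 1.30, C7-C8 with a bond order of 1.36 and C2-C7 with a bond order of 1.52.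

Now we can ask how far each breaking bond has travelled. C9-S1 has covered 63% of the way to its product bond order, and C8-S1 has covered 53% of the way to its product bond order. The two breaking bonds have made 58% of their change in bond order on average. On the look of the transition state, the blind forecast that the transition state would be central holds: this is a central transition state. The path has a single stage.

Let us also see where the charge sits on the atoms involved. Sulfur has 1.87 e on S1 at the reactant end of the path and 1.48 e on S1 at the transition state. For the substituted carbon the values are -0.13 e on C9 at the reactant end of the path and 0.00 e on C9 at the transition state. For the methylene carbon they are -0.44 e on C8 at the reactant end of the path and -0.33 e on C8 at the transition state.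

That leaves the energies, which were the heart of your question. Energies are given in electronic energy at ωB97M-V/def2-TZVP//B3LYP-D3(BJ)/def2-SVP in the gas phase, unless something else is named, and a barrier is counted from the minimum at the reactant end of the path. The step as a whole has a reaction energy in electronic energy between the minima at the two ends of the path at ωB97M-V/def2-TZVP//B3LYP-D3(BJ)/def2-SVP in the gas phase that comes to 11.1 kcal/mol. The climb to the transition state comes out as a barrier in electronic energy above the minimum at the reactant end of the path at ωB97M-V/def2-TZVP//B3LYP-D3(BJ)/def2-SVP in the gas phase that comes to 32.6 kcal/mol. The blind forecast of 31.0 kcal/mol for the barrier in electronic energy above the minimum at the reactant end of the path at ωB97M-V/def2-TZVP//B3LYP-D3(BJ)/def2-SVP in the gas phase was 1.6 kcal/mol too low, which counts as a hit.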